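How much of this step can you tell from the drawing alone, before any calculation has been done?

Good question, so let us begin with what the forecaster could see, and what not. It could see the structures, the bonds that change, the level and the medium. It could see no number from the calculation: no energy, no length, no bond order. Here is the reaction as it was drawn: `C[C:5](O)([OH:3])[CH2:8][NH2:9]>>C[C:5](O)([NH2:9])[CH2:8][OH:3]`. Read the drawing slowly. On the left, C5 carries a methyl group, a hydroxyl group, the hydroxyl oxygen O3 and the methylene carbon C8, and C8 carries the amino nitrogen N9. On the right, O3 sits on C8 and N9 sits on C5. So O3 and N9 have traded places across the carbon-carbon bond between C5 and C8. C5-O3 and C8-N9 break, and C5-N9 and C8-O3 form.

Let us follow the reasoning from there, before we touch a single number. The forecaster pictured a double migration in one motion, with both heteroatoms bridging the carbon-carbon bond. It expected both of them to slide across that bond as the two carbons passed through a five-coordinate-like arrangement. The forecaster reasoned that this would be intrinsically costly. Lone pairs on oxygen and nitrogen should help a little, and the second hydroxyl group on C5 should help as O3 departed. The forecaster judged that neither would change the basic picture of a costly four-center process. The forecaster concluded with one figure for the barrier. The forecaster reasoned that neither side of the reaction would be strongly favored, so the transition state should sit midway between them. The forecaster pictured O3 bridging both carbons nearly symmetrically, so the two carbon-oxygen bonds should be of comparable length. It expected C5-O3 to be slightly the shorter of the two, since the extra hydroxyl group on C5 should help hold O3.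

Now we can go through the calculation, one item at a time. The climb needs a convention of its own: energies are given in electronic energy at B3LYP-D3(BJ)/def2-SVP in the gas phase, unless something else is named, and a barrier is counted from the minimum at the reactant end of the path. The calculation gives a barrier of 97.1 kcal/mol in electronic energy above the minimum at the reactant end of the path at B3LYP-D3(BJ)/def2-SVP in the gas phase. The blind forecast of 48.0 kcal/mol for the barrier in electronic energy above the minimum at the reactant end of the path at B3LYP-D3(BJ)/def2-SVP in the gas phase lies 49.1 kcal/mol under the calculated value. Comparing the two ends of the step yields a reaction energy in electronic energy between the minima at the two ends of the path at B3LYP-D3(BJ)/def2-SVP in the gas phase that comes to 2.2 kcal/mol.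

Next, the geometry, beginning with oxygen. The bond being made to O3 ends up as C8-O3 at 1.40 Å at the product end of the path, and the optimised saddle point has C8-O3 at 2.04 Å at the transition state. The forecast of 2.00 Å for C8-O3 is 0.04 Å shorter than the calculated value and counts as a hit. The bond being broken to O3 begins as C5-O3 at 1.41 Å at the reactant end of the path, and the saddle point has C5-O3 at 2.22 Å at the transition state. The forecast of 1.95 Å for C5-O3 is 0.27 Å shorter than the calculated value. The guess that C5-O3 would be slightly shorter than C8-O3 at the transition state does not hold: it is the longer bond. On the nitrogen side, the reactant shows C8-N9 at 1.45 Å at the reactant end of the path, and the saddle point shows C8-N9 at 1.77 Å at the transition state. The bond being made to N9 has C5-N9 at 1.87 Å and ends up as C5-N9 at 1.44 Å at the product end of the path.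

What motion carries the atoms over the top? The saddle point has a single imaginary frequency of 884i cm-1. Looking at that motion, C8-O3 makes up 32% of the stretching of the four forming and breaking bonds in the imaginary mode, and C8-N9 makes up 31% of the stretching of the four forming and breaking bonds in the imaginary mode. The remaining two bonds take part as well: C5-N9 makes up 22% of the stretching of the four forming and breaking bonds in the imaginary mode, and C5-O3 makes up 16% of the stretching of the four forming and breaking bonds in the imaginary mode.

That leaves the electrons, and here one more convention is needed: the bond orders are of Wiberg's kind, in the IAO basis and the charges are IAO charges. The two bonds being made show a C5-N9 bond order of 0.46 at the transition state and a C8-O3 bond order of 0.30. The two bonds being broken show a C8-N9 bond order of 0.59 and a C5-O3 bond order of 0.17. The migrating oxygen carries a charge of -0.54 e on O3 at the reactant end of the path and a charge of -0.85 e on O3 at the transition state.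

How far has each bond come? For the two bonds to O3, C5-O3 has made 85% of its change in bond order, and C8-O3 has made 28% of its change in bond order. For the two bonds to N9, C5-N9 has made 44% of its change in bond order, and C8-N9 has made 44% of its change in bond order. Among the two bonds being broken, at the transition state, C5-O3 is further along than C8-N9. The calculation assigns a synchronicity of 0.77 at the transition state, and the path has a single stage. The four forming and breaking bonds have made 50% of their change in bond order on average at the transition state. On where the saddle point lies between the two ends, the blind forecast that the transition state would be central holds: this is a central transition state.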